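`C[C@@H:2](Cc1ccccc1)[C:1](=O)[CH:9]=[N+:6]=[N-:8]>>C[C@@H:2](Cc1ccccc1)[CH:9]=[C:1]=O.[N:6]#[N:8]`

`C[C@@H:2](C1OCCO1)[C:1](=O)[CH:9]=[N+:6]=[N-:8]>>C[C@@H:2](C1OCCO1)[CH:9]=[C:1]=O.[N:6]#[N:8]`

The two reactions drawn here belong to one class: read from left to right, each is a Wolff rearrangement.

The reacting part is the same in the benzyl member and in the 1,3-dioxolan-2-yl member: each molecule is a diazo ketone. The carbonyl carbon C1 has its oxygen, and it is bonded on one side to the diazo carbon C9 and on the other to the branched carbon C2. C9 carries one hydrogen and the nitrogen N6, and N6 is bonded to the end nitrogen N8. C2 carries a methyl group and a hydrogen in both members.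

One new bond forms, C2-C9, and two bonds break, C2-C1 and C9-N6. C1-C9 rises to a double bond, and N6-N8 to a triple bond. C2 thus moves across from C1 to C9, taking its groups along, and N6 and N8 leave as dinitrogen.

The one group that is changed stands directly on C2, an atom that loses one bond and gains another. In the benzyl member it is a methylene carrying a phenyl ring. In the 1,3-dioxolan-2-yl member it is a five-membered ring of three carbons and two oxygens, attached through the carbon between the two oxygens.

Each reaction gives dinitrogen and a ketene, with C9 doubly bonded to C1 and C1 doubly bonded to its oxygen.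

A gap is called only where it is larger than 1.0 kcal/mol; the kind of energy and the medium stay the same throughout: electronic energy, in the gas phase; the two barriers have the same kind of zero: the reactant at its lowest located minimum; one set of geometries, from B3LYP-D3(BJ)/def2-SVP, serves both levels.

At B3LYP-D3(BJ)/def2-SVP one finds a barrier of 41.6 kcal/mol for the benzyl member and of 43.2 kcal/mol for the 1,3-dioxolan-2-yl member: the two lie 1.6 kcal/mol apart, and the benzyl member has the lower barrier.

The benzyl member comes to a barrier of 33.3 kcal/mol at ωB97M-V/def2-TZVP, the 1,3-dioxolan-2-yl member to one of 31.6 kcal/mol, a gap of 1.7 kcal/mol with the 1,3-dioxolan-2-yl member as the lower.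

The change from B3LYP-D3(BJ)/def2-SVP to ωB97M-V/def2-TZVP moves the benzyl member's barrier by -8.3 kcal/mol and the 1,3-dioxolan-2-yl member's by -11.6 kcal/mol; taken as the 1,3-dioxolan-2-yl member's barrier less the benzyl member's, the gap is +1.6 kcal/mol at B3LYP-D3(BJ)/def2-SVP and -1.7 kcal/mol at ωB97M-V/def2-TZVP, a move of 3.3 kcal/mol.

For the 65 pairs counted in this class, which 69 reactions make up, the sizes of the moves have these medians: 10.3 kcal/mol for a barrier, 1.4 kcal/mol for a gap; for eight of ten gaps the move is 2.6 kcal/mol or less; the order that is called at B3LYP-D3(BJ)/def2-SVP, in 24 pairs, stands at ωB97M-V/def2-TZVP in 18, is turned round in 1 and is too close to call in 5; the class's count takes in this pair too.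

Where a further pair of the class comes in, the estimate of the gap at ωB97M-V/def2-TZVP is the gap at B3LYP-D3(BJ)/def2-SVP, to within 2.6 kcal/mol in eight cases of ten; a barrier by itself moves by 10.3 kcal/mol in the median, at least twice as far as a gap (1.4 kcal/mol); what is counted is what the change of level does to a pair's gap, not the error of either level.

This pair's own move of the gap, 3.3 kcal/mol, lies beyond the 2.6 kcal/mol that covers eight cases of ten; the benzyl member has the lower barrier at B3LYP-D3(BJ)/def2-SVP and the 1,3-dioxolan-2-yl member at ωB97M-V/def2-TZVP: the order turns.

How often such an estimate holds was counted on some computed cases of the class; for further cases it may hold less often.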